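`C[C:4](C)=[O+:7][O-:2].[NH3:3]`

Two methyl groups sit on C4 in the left-hand structure of `C[C:4](C)=[O+:7][O-:2].[NH3:3]>>C[C:4](C)([O:7][OH:2])[NH2:3]`. C4 is joined by a double bond to O7, which carries a formal positive charge, and O7 is joined by a single bond to the terminal atom O2, which carries a formal negative charge. The other reactant is ammonia, whose nitrogen N3 bears three hydrogens, among them H3. On the right-hand side, C4 keeps both methyl groups and O7 and also bears N3, which keeps two hydrogens; O2, attached to O7, now bears H3. Neither methyl group takes part in the drawn change of bonds. C4 thus goes from three bonded neighbours to four, and the formal charges on O7 and O2 are gone.

The step drawn here, read from left to right, is an addition of an N-H bond across a carbonyl oxide.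

In the drawing, C4-N3 forms, O2-H3 forms and N3-H3 breaks. C4-O7 drops to a single bond. So H3 passes from N3 to O2, and N3 ends on C4.

Throughout, the level is B3LYP-D3(BJ)/def2-SVP in the gas phase, the energies are given in electronic energy and a barrier is counted from the complex of the two partners, unless something else is named. For the bonds, charges are IAO charges and bond orders are Wiberg bond orders in the IAO basis. The atoms to look at on the path are C4 and N3, and H3 between N3 and O2. 3% into the stretch of the path in which the bonds change, the electronic energy at B3LYP-D3(BJ)/def2-SVP in the gas phase stands at 4.9 kcal/mol above the complex of the two partners; C4-N3 is 2.33 Å long (bond order 0.14), O2-H3 is 1.97 Å long (0.07), N3-H3 is 1.04 Å long (0.86).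

Where does the transition state lie? The transition state lies at 34% of the stretch of the path in which the bonds change. How high is it? The step has a barrier of 6.9 kcal/mol at B3LYP-D3(BJ)/def2-SVP in the gas phase, in electronic energy, above the complex of the two partners. Beside it stands a barrier of 6.9 kcal/mol at ωB97M-V/def2-TZVP//B3LYP-D3(BJ)/def2-SVP in the gas phase, in electronic energy, above the complex of the two partners.

How much of the bond change has taken place at the transition state? The three forming and breaking bonds have made 20% of their change in bond order at the transition state, on average: by that measure (under 40% early, over 60% late) it is early; where it lies on the way, in per cent of the stretch, is another measure. Which of the two new bonds has come further there, and how does the lost bond compare? C4-N3 is further along than O2-H3 at the transition state, and at the transition state, N3-H3 is less advanced than C4-N3. N3-H3 and O2-H3 are about equally far along at the transition state.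

Do the bonds change together or one after the other? Along the path N3-H3 lags behind C4-N3, and along the path O2-H3 and N3-H3 change together. Along the path the bonds change in one stage. At which points of the stretch do the three bonds reach the midpoint of their change? C4-N3 is half changed at 47% of the stretch of the path in which the bonds change; O2-H3 is half changed at 66% of that stretch; N3-H3 is half changed at 66% of that stretch.

The bonds to look at next are the two that hold H3, N3-H3 and O2-H3. 74% into the stretch of the path in which the bonds change, the electronic energy at B3LYP-D3(BJ)/def2-SVP in the gas phase stands at 12.4 kcal/mol below the complex of the two partners; C4-N3 is 1.70 Å long (bond order 0.83), O2-H3 is 1.09 Å long (0.62), N3-H3 is 1.49 Å long (0.28). The path goes on beyond the point at 74% of that stretch: the energy there is still 18.2 kcal/mol above the minimum at the product end of the path. The step has a reaction energy of -30.6 kcal/mol at B3LYP-D3(BJ)/def2-SVP in the gas phase, in electronic energy, between the minima at the two ends of the path.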